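Start with the groups on the reacting atoms, and read them off the reaction as drawn: `CC(C)[N:2]=[N+:3]=[N-:8].C[C:9](C)=[CH2:6]>>CC(C)[N:2]1[N:3]=[N:8][CH2:6][C:9]1(C)C`.

As drawn, from left to right, this step is a 1,3-dipolar cycloaddition of an azide to an alkene.

What do you have on the left? One molecule is isopropyl azide, a chain of three nitrogens, N2, N3 and N8, with the isopropyl group on N2. N3 carries a formal positive charge and N8 a formal negative one. The other molecule is isobutene: C9 bears two methyl groups, C6 is a methylene end, and a double bond joins these two carbons.

And on the right? You have a single molecule, a ring of five atoms in the order N2, N3, N8, C6, C9. Which bonds are new? There are two: N2-C9 forms, and N8-C6 forms. N2 now has three neighbours, namely the central carbon of the isopropyl group, N3 and C9. C9 now carries its two methyl groups, C6 and N2.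

Which bonds are gone? None breaks outright. N2-N3 drops to a single bond, and C9-C6 drops to a single bond. What about the formal charges? The product is drawn with none.

Both levels are run on one set of geometries, from B3LYP-D3(BJ)/def2-SVP; by reaction energy is meant the difference between the separate, relaxed molecules of the two sides; all energies are electronic energies in the gas phase. For this step the calculation gives a reaction energy of -25.7 kcal/mol at M06-2X/def2-TZVP and of -29.0 kcal/mol at ωB97M-V/def2-TZVP; the shift is -3.3 kcal/mol. Within the class, over 636 counted steps, the median shift is -3.4 kcal/mol and eight of ten fall between -4.0 kcal/mol and -2.8 kcal/mol; this step is among those counted and lies inside that span. With a further step of this class in hand, the estimate of the reaction energy at ωB97M-V/def2-TZVP is the value at M06-2X/def2-TZVP less 3.4 kcal/mol, with a margin of 0.6 kcal/mol, as far as that span reaches from the median; the margin tells how well the one level can stand in for the other in this class, not how accurate either is. Applied to this step, the rule turns -25.7 kcal/mol into -29.1 kcal/mol (less 3.4 kcal/mol), against -29.0 kcal/mol at ωB97M-V/def2-TZVP, a gap of 0.1 kcal/mol, inside the margin.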